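`c1cc([C@@H:1]([O:4][CH:5]=[CH2:6])[CH:2]=[CH2:3])ccn1>>c1cc(/[CH:1]=[CH:2]\[CH2:3][CH2:6][CH:5]=[O:4])ccn1`

`O=C[C@@H:1]([O:4][CH:5]=[CH2:6])[CH:2]=[CH2:3]>>O=C/[CH:1]=[CH:2]\[CH2:3][CH2:6][CH:5]=[O:4]`

One class holds both reactions shown: taken from left to right as drawn, either one is a Claisen-type [3,3]-sigmatropic rearrangement of an allyl vinyl or allyl aryl ether, sulfide or amine.

The 4-pyridyl member and the formyl member share one labelled chain on the left-hand side: C3 and C2 form a vinyl group on C1, and C1 is joined through O4 to C5, which carries C6 as the end of a second vinyl group. The left-hand side of the 4-pyridyl member is this allyl vinyl ether with a 4-pyridyl group on C1, bonded through the ring carbon opposite the ring nitrogen; the left-hand side of the formyl member is this ether with a formyl group on C1. The right-hand side of each reaction is one molecule with an aldehyde end, in which O4 is the carbonyl oxygen on C5. In both reactions, C6-C3 is a new bond and O4-C1 is lost. C5-O4 rises to a double bond, as does C1-C2, while C6-C5 drops to a single bond, as does C2-C3. The one group changed is the group on C1, an atom whose bonds change. On the right-hand side it sits on C1 again, now one end of the double bond C1-C2.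

For both members the reaction energy is taken between the reactant and the product, each at its lowest located minimum, right-hand side less left-hand side; only the medium changes; the reaction energies stay electronic and at B3LYP-D3(BJ)/def2-SVP; in the solvent model no structure is relaxed again: reactants and products stand as optimised in the gas phase; reaction energies are ranked with their signs, the more negative being the lower, and not ranked at 1.0 kcal/mol or less apart.

Taken in the gas phase, the reaction energy is -18.9 kcal/mol in the 4-pyridyl member's case and -24.6 kcal/mol in the formyl member's, so that the formyl member lies 5.7 kcal/mol lower.

The 4-pyridyl member has a reaction energy of -21.0 kcal/mol in a conductor-like polarizable continuum model of acetonitrile, the formyl member one of -25.6 kcal/mol; the difference comes to 4.6 kcal/mol, and the lower value belongs to the formyl member.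

The difference, the formyl member's reaction energy less the 4-pyridyl member's, is itself a reaction energy: that of a formal exchange, the formyl member's reaction run forwards and the 4-pyridyl member's run backwards.

Putting the conductor-like model of acetonitrile in place of the gas phase shifts the 4-pyridyl member's reaction energy by -2.1 kcal/mol and the formyl member's by -1.0 kcal/mol; the difference between the two changes by 1.1 kcal/mol, from -5.7 kcal/mol to -4.6 kcal/mol.

For 1,477 pairs from 1,515 reactions of the class, the median shift of a reaction energy is 1.1 kcal/mol in size, the median change of a difference 0.5 kcal/mol; eight in ten differences change by 1.1 kcal/mol or less; of 1,083 pairs with a lower member in the gas phase, that member is still the lower in the conductor-like model of acetonitrile in 952, the other one in none, and the call is too close in 131; this pair is part of that count.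

On a further pair from this class, estimate the difference in the conductor-like model of acetonitrile by the one in the gas phase; eight times out of ten the two lie within 1.1 kcal/mol; the lower member stays the lower in 952 of 1,083 pairs that can be ranked; single reaction energies are shifted at least twice as much, 1.1 kcal/mol against 0.5 kcal/mol in the median; the counts compare one setting with the other and give no verdict on the continuum model.

The rule, applied to this pair, misses by 1.1 kcal/mol, within the 1.1 kcal/mol allowed; the formyl member stays the lower member, in the gas phase and in the conductor-like model of acetonitrile.

How often such an estimate holds was counted on some computed cases of the class; for further cases it may hold less often.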